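The step is drawn as `C[C:4](=O)[N:7](C)[C:5]1(C)C[CH:8]1C>>C[C:4](=O)[CH:8](C)C/[C:5](C)=[N:7]\C`. An acetyl group, whose carbonyl carbon is C4, and a three-membered carbon ring are joined to each other through the nitrogen N7. The bonds that change in this step: a carbon-carbon bond forms, a carbon-carbon bond breaks, a carbon-nitrogen bond breaks and a carbon-nitrogen single bond becomes a double bond; the members of its class, steps that start from one molecule, drawn from two public data sets and recomputed here, share this pattern. In the steps of one class the same bonds change and the same ones share an atom; the members have at most 10 non-hydrogen atoms.

In the reactant, C4 bears its oxygen, a methyl group and N7, and this linkage is a tertiary amide. N7 carries a methyl group as its third substituent and is bonded to the ring through C5. C5 is a quaternary ring carbon: besides N7 it holds a methyl group, the ring methylene and C8. C8, the third member of the ring, bears one hydrogen and a methyl group. No atom of the reactant carries a formal charge. C4 and C8 share no bond in the reactant; the chain between them runs through N7 and C5.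

The C5-C8 bond breaks and the three-membered ring opens. The N7-C4 bond breaks as well, and the new C8-C4 bond joins the acetyl group to C8. C5-N7 rises to a double bond. At the saddle point, C4, N7, C5 and C8 form a ring of four atoms. The product is an open chain with a ketone at C4 and an imine at C5 and N7: C8 now bears the acetyl group, and the former ring methylene links C8 to the imine carbon C5.

Both barriers count from the minimum at the reactant end of the path, at B3LYP-D3(BJ)/def2-SVP, with geometries and harmonic frequencies of that level, as an ideal gas at 298.15 K and 1 atm; in this class one molecule passes through the saddle point. From electronic to Gibbs free energy a barrier adds three changes: zero-point energy, thermal enthalpy, and entropy times minus the temperature. -2.2 kcal/mol: that is the correction of this step, whose barrier is 78.9 kcal/mol in electronic energy and 76.7 kcal/mol in free energy. The class is counted over 151 steps: their median correction is -3.0 kcal/mol, and four in five of them fall between -4.1 kcal/mol and -1.5 kcal/mol; the step told here lies inside that range. On a further step of the class take 3.0 kcal/mol off the electronic barrier and keep a margin of 1.5 kcal/mol: that held in at least four of five counted steps. 78.9 kcal/mol less 3.0 kcal/mol leaves 75.9 kcal/mol; computed: 76.7 kcal/mol; the gap, 0.8 kcal/mol, lies inside the margin.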